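What stands on the reacting atoms, before any energy is asked for? In `C[C:8](=[CH2:1])/[CH:5]=[CH:6]/Cl` the carbon C8 bears a methyl group and is joined to the methylene end C1, while C6, at the other end of the four-carbon chain, bears the chlorine. In `O=C[CH:3]=[CH2:4]` the carbon C3 bears the aldehyde group and C4 is a plain methylene end. The whole change is `C[C:8](=[CH2:1])/[CH:5]=[CH:6]/Cl.O=C[CH:3]=[CH2:4]>>C[C:8]1=[CH:5][C@@H:6](Cl)[C@@H:3](C=O)[CH2:4][CH2:1]1`.

Reading the product `C[C:8]1=[CH:5][C@@H:6](Cl)[C@@H:3](C=O)[CH2:4][CH2:1]1` against the two starting molecules, C1-C4 forms and C6-C3 forms. C1-C8, C5-C6 and C4-C3 each drop to a single bond, and C8-C5 rises to a double bond. At the transition state the reacting atoms form a ring of six, with the aldehyde carbonyl s-cis to the C3-C4 double bond and the approach endo. Chlorine and aldehyde end up on neighbouring ring carbons, C6 and C3.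

How high is the saddle point? A sceptic stops here, since the question is not yet complete. Which kind of energy is meant, counted from where, by which method, in which medium? These have to be fixed before a number can mean anything. For what comes now, the level is ωB97M-V/def2-TZVP//B3LYP-D3(BJ)/def2-SVP in the gas phase and the energies are given in electronic energy, unless something else is named; a barrier is counted from the separated molecules.

With that settled, the calculation finds a 15.6 kcal/mol barrier in electronic energy above the separated molecules at ωB97M-V/def2-TZVP//B3LYP-D3(BJ)/def2-SVP in the gas phase.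

Is that the only number this saddle point can carry? What do other methods give when nothing about the geometries is touched? Side by side, on the geometries optimised at B3LYP-D3(BJ)/def2-SVP, the saddle point's and those of the minima on both sides, the barrier in electronic energy above the separated molecules in the gas phase comes to 7.4 kcal/mol at B3LYP-D3(BJ)/def2-SVP, 17.9 kcal/mol at B3LYP/6-31G(d), 12.6 kcal/mol at M06-2X/6-311+G(d,p), 9.6 kcal/mol at PBE0-D3(BJ)/def2-TZVP and 15.6 kcal/mol at ωB97M-V/def2-TZVP.

How large is each step away from the method that produced the geometries? In the first case, going from B3LYP-D3(BJ)/def2-SVP to PBE0-D3(BJ)/def2-TZVP//B3LYP-D3(BJ)/def2-SVP, in electronic energy in the gas phase, raises the barrier, counted from the separated molecules, by 2.2 kcal/mol. Next, going from B3LYP-D3(BJ)/def2-SVP to M06-2X/6-311+G(d,p)//B3LYP-D3(BJ)/def2-SVP, in electronic energy in the gas phase, raises the barrier, counted from the separated molecules, by 5.2 kcal/mol. Finally, going from B3LYP-D3(BJ)/def2-SVP to B3LYP/6-31G(d)//B3LYP-D3(BJ)/def2-SVP, in electronic energy in the gas phase, raises the barrier, counted from the separated molecules, by 10.5 kcal/mol.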